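Start with the drawing, before any energy. The trifluoromethoxy member is `C[N+:1](=[CH2:6])[N-:2]C(=O)C(F)(F)F.C/[CH:7]=[CH:8]\OC(F)(F)F>>C[N:1]1[CH2:6][C@@H:7](C)[C@@H:8](OC(F)(F)F)[N:2]1C(=O)C(F)(F)F`, and the cyanomethyl member takes `C/[CH:7]=[CH:8]\CC#N` as its alkene. Both share the dipole `[CH2:6]=[N+:1](C)[N-:2]C(=O)C(F)(F)F`, where N2 carries a trifluoroacetyl group and C6 is a methylene end. In both, C6-C7 forms and N2-C8 forms in the same step. C7 carries a methyl group. The varied group sits on C8 itself, an atom that gains a bond, and next to C7, which gains one too.

What should that one group do? The forecaster reasoned that the trifluoroacetyl group would drain electron density from the dipole. Such a dipole should then seek an alkene that pushes electron density toward C7. The forecaster argued that the oxygen lone pair of the trifluoromethoxy group would polarise the alkene that way, even with the trifluoromethyl group damping it. The cyanomethyl group was thought to neither conjugate with the alkene nor polarise it usefully. The forecaster expected the trifluoromethoxy member to have the lower barrier, and it expected a definite gap between the two members.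

The setting, unless another is named: electronic energy, ωB97M-V/def2-TZVP//B3LYP-D3(BJ)/def2-SVP, the gas phase, with a barrier measured from the separated molecules. The members are compared by their endo transition states, and the exo ones are left out. On the direction of the effect, the blind forecast that the trifluoromethoxy member would have the lower barrier does not hold: the barrier in electronic energy above the separated molecules at ωB97M-V/def2-TZVP//B3LYP-D3(BJ)/def2-SVP in the gas phase for the trifluoromethoxy member, 15.6 kcal/mol, is higher than that for the cyanomethyl member, 12.7 kcal/mol. What size has the difference between the two members? The barrier in electronic energy above the separated molecules at ωB97M-V/def2-TZVP//B3LYP-D3(BJ)/def2-SVP in the gas phase of the trifluoromethoxy member lies 2.9 kcal/mol above that of the cyanomethyl member. For the figure put on that gap, the blind forecast of 2.0 kcal/mol for the gap by which the trifluoromethoxy member would lie below the other, both barriers taken in electronic energy above the separated molecules at ωB97M-V/def2-TZVP//B3LYP-D3(BJ)/def2-SVP in the gas phase, came out 4.9 kcal/mol too large.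

A barrier alone leaves open what the bonds are doing at the saddle point. Bond progress needs a yardstick: the charges are IAO charges and the bond orders are of Wiberg's kind, in the IAO basis, at B3LYP-D3(BJ)/def2-SVP. The questions to put are how far C6-C7 has come and how far N2-C8 has come, the second being the bond at the varied carbon. The two members are about the same in the share of its change in bond order that C6-C7 has made, the share of its change in bond order that N2-C8 has made, the charge on C6 and the charge on N2, all at the transition state. Where on the path does the saddle point lie? The transition state is early in both members.

Two atoms have yet to be asked about: the alkene carbons. What charge sits on the carbon that bears the varied group? The charge on C8 at the transition state of the trifluoromethoxy member, 0.08 e, is more positive than that at the transition state of the cyanomethyl member, -0.07 e. And on its neighbour, the methyl-bearing carbon? The trifluoromethoxy member has C7 with a charge of -0.18 e at the transition state of the trifluoromethoxy member, and the cyanomethyl member has C7 with a charge of -0.16 e at the transition state of the cyanomethyl member.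

Where does the step end? The reaction energy in electronic energy between the separate, relaxed molecules of the two sides at ωB97M-V/def2-TZVP//B3LYP-D3(BJ)/def2-SVP in the gas phase for the cyanomethyl member, -46.4 kcal/mol, and that for the trifluoromethoxy member, -47.0 kcal/mol, are about the same.

One question remains: how far does the barrier difference hang on the level of the energies? The barrier in electronic energy above the separated molecules at B3LYP-D3(BJ)/def2-SVP in the gas phase for the cyanomethyl member, 4.3 kcal/mol, is lower than that for the trifluoromethoxy member, 8.3 kcal/mol.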